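Let us start with what stands on the reacting atoms. In `c1ccc([CH:3]=[N+:6]=[N-:8])cc1` the carbon C3 carries a phenyl ring and one hydrogen, and it is joined to N6, which is joined to the terminal N8. In `C[C:7]1=[CH:9]C(=O)OC1=O` the ring double bond is C7-C9. C7 bears a methyl group, C9 a hydrogen, and each of them sits next to a carbonyl group of the anhydride. Two bonds form: C3-C7 forms, N8-C9 forms, and we arrive at `C[C@:7]12C(=O)OC(=O)[C@H:9]1[N:8]=[N:6][C@H:3]2c1ccccc1`. C7-C9 drops to a single bond and C3-N6 drops to a single bond. The reacting atoms make a ring of five atoms at the saddle point.

What would we say with no computer at hand? The forecaster reasoned that the two carbonyl groups lower the empty orbital of the alkene, so that the demand of the two partners should be well paired. It thought that the phenyl group stabilises the diazo reactant and should add something to the climb. The methyl group on C7 was expected to add a cost as well, since a quaternary centre has to be made. For the reaction energy, the forecaster argued that turning two pi bonds into two sigma bonds should release much energy, and that the loss of the high-energy dipole should add to this. It assumed that the lost conjugation of the phenyl group and of the alkene would take a part of it back.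

Now we need an energy, and with it a convention: the level is ωB97M-V/def2-TZVP//B3LYP-D3(BJ)/def2-SVP in the gas phase and the energies are given in electronic energy, unless something else is named; a barrier is counted from the separated molecules. For this saddle point we get a 10.4 kcal/mol barrier in electronic energy above the separated molecules at ωB97M-V/def2-TZVP//B3LYP-D3(BJ)/def2-SVP in the gas phase. The blind forecast of 14.0 kcal/mol for the barrier in electronic energy above the separated molecules at ωB97M-V/def2-TZVP//B3LYP-D3(BJ)/def2-SVP in the gas phase came out 3.6 kcal/mol too high. Across the whole step the calculation finds a reaction energy of -28.4 kcal/mol in electronic energy between the separate, relaxed molecules of the two sides at ωB97M-V/def2-TZVP//B3LYP-D3(BJ)/def2-SVP in the gas phase. On that side of the profile, the blind forecast of -36.0 kcal/mol for the reaction energy in electronic energy between the separate, relaxed molecules of the two sides at ωB97M-V/def2-TZVP//B3LYP-D3(BJ)/def2-SVP in the gas phase came out 7.6 kcal/mol too low.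

The same saddle point can be quoted in other kinds of energy, and we walk through them one by one. We begin with the vibrations: going from electronic energy to electronic energy with zero-point energy at B3LYP-D3(BJ)/def2-SVP in the gas phase raises the barrier, counted from the separated molecules, by 1.3 kcal/mol. The enthalpy of activation is the enthalpy of the transition state minus that of the reactants, that is, the electronic difference with zero-point and thermal terms put on both sides. For our pair, going from electronic energy to enthalpy at B3LYP-D3(BJ)/def2-SVP in the gas phase moves the barrier, counted from the separated molecules, by 0.7 kcal/mol, which counts as about the same. Next comes the free energy: going from electronic energy to free energy (harmonic, 1 atm) at B3LYP-D3(BJ)/def2-SVP in the gas phase raises the barrier, counted from the separated molecules, by 15.0 kcal/mol. With the low modes treated after Grimme, we have a 26.3 kcal/mol barrier in free energy (low modes after Grimme, 1 atm) above the separated molecules at ωB97M-V/def2-TZVP//B3LYP-D3(BJ)/def2-SVP in the gas phase. Changing the standard state of the harmonic value leaves us with a 23.5 kcal/mol barrier in free energy (harmonic, 1 M) above the separated molecules at ωB97M-V/def2-TZVP//B3LYP-D3(BJ)/def2-SVP in the gas phase.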